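A: Two bonds have to change in `C/[C:4](=[CH:6]/[C:2](c1c(F)c(F)c(F)c(F)c1F)=[O:7])[O:1][SiH3:9]>>C[C:4](/[CH:6]=[C:2](/c1c(F)c(F)c(F)c(F)c1F)[O:7][SiH3:9])=[O:1]`: O7-Si9 forms and O1-Si9 breaks. As drawn, from left to right, this step is a 1,5-shift of a silyl group between the two oxygens of a silyl enol ether of a 1,3-dicarbonyl compound.

B: What happens to the chain between the two oxygens?

A: C4-O1 rises to a double bond and C6-C4 drops to a single bond, while C2-C6 rises to a double bond and O7-C2 drops to a single bond. C2 bears the pentafluorophenyl ring and C4 the methyl group, so the two ends of the shift are different.

B: Then what are the open questions? How high is the saddle point, does "the barrier" mean one number or several, and where does the step end?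

A: First the convention: barriers are counted from the reactant at its lowest located minimum; unless something else is named they are given in electronic energy, in the gas phase, at ωB97M-V/def2-TZVP//B3LYP-D3(BJ)/def2-SVP. For this saddle point the calculation finds a barrier of 5.9 kcal/mol in electronic energy above the reactant at its lowest located minimum at ωB97M-V/def2-TZVP//B3LYP-D3(BJ)/def2-SVP in the gas phase.

B: That is the bare electronic energy. What happens once zero-point energy enters?

A: With zero-point energy the step has a barrier of 5.7 kcal/mol in electronic energy with zero-point energy above the reactant at its lowest located minimum at ωB97M-V/def2-TZVP//B3LYP-D3(BJ)/def2-SVP in the gas phase.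

B: And enthalpy?

A: The step shows a barrier of 5.2 kcal/mol in enthalpy above the reactant at its lowest located minimum at ωB97M-V/def2-TZVP//B3LYP-D3(BJ)/def2-SVP in the gas phase.

B: Free energy next?

A: With harmonic modes the step has a barrier of 7.2 kcal/mol in free energy (harmonic, 1 atm) above the reactant at its lowest located minimum at ωB97M-V/def2-TZVP//B3LYP-D3(BJ)/def2-SVP in the gas phase. Going from electronic energy to free energy (harmonic, 1 atm) at B3LYP-D3(BJ)/def2-SVP in the gas phase raises the barrier, counted from the reactant at its lowest located minimum, by 1.3 kcal/mol.

B: How are the soft vibrations handled?

A: In the treatment after Grimme, each vibration's entropy lies between that of a harmonic oscillator and that of a free rotor, the softer the vibration the closer to the rotor, while zero-point energy and enthalpy stay harmonic. Treated that way, the step has a barrier of 6.5 kcal/mol in free energy (low modes after Grimme, 1 atm) above the reactant at its lowest located minimum at ωB97M-V/def2-TZVP//B3LYP-D3(BJ)/def2-SVP in the gas phase.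

B: And what does the standard state do?

A: With harmonic modes the step has a barrier of 7.2 kcal/mol in free energy (harmonic, 1 M) above the reactant at its lowest located minimum at ωB97M-V/def2-TZVP//B3LYP-D3(BJ)/def2-SVP in the gas phase. With low modes after Grimme it has a barrier of 6.5 kcal/mol in free energy (low modes after Grimme, 1 M) above the reactant at its lowest located minimum at ωB97M-V/def2-TZVP//B3LYP-D3(BJ)/def2-SVP in the gas phase.

B: Where does the step lead, once the silyl group sits on O7?

A: The step has a reaction energy in electronic energy between the minima at the two ends of the path at ωB97M-V/def2-TZVP//B3LYP-D3(BJ)/def2-SVP in the gas phase that comes to -0.1 kcal/mol. It also has a reaction energy in electronic energy between the minima at the two ends of the path at B3LYP-D3(BJ)/def2-SVP in the gas phase that comes to 0.0 kcal/mol.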